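Your question was: when the two computed steps that begin with this carboxylic acid are laid end to end, what changes in each of them, and how high is each barrier?

Let us look at the acid as drawn, `CC(=C=N)C(C)C(=O)O`, and with labels on the atoms that take part, `C[CH:5]([C:9](=O)[OH:6])[C:8](C)=[C:1]=N`. C5 is a saturated carbon with four neighbours: a methyl group, a hydrogen, the acid carbon C9 and the carbon C8. C9 has a doubly bonded oxygen and the hydroxyl oxygen O6, and O6 holds H6. C8 bears a methyl group of its own and is doubly bonded to C1. C1 in turn is doubly bonded to a nitrogen that carries one hydrogen, and the two double bonds meet at C1. The drawing has no ring.

An atom keeps its label through the whole chain. Among like atoms of a molecule, which one carries a label on is our convention, no finding. From the first structure to the last, by the labels: C5-H6 is there at the end and was not at the start; C9-C5 and O6-H6 were there at the start and are not at the end; C9-C1 forms and breaks again on the way.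

That statement leaves several things open. Which of these changes belongs to which step? What does the molecule between the two steps look like? How far has each bond come at each saddle point, and how high does each saddle point stand?

We take the first step by itself. In step 1 C9-C1 forms and C9-C5 breaks. In the reactant the acid group is bonded to C5; in the product it is bonded to C1, at the opposite end of the three-carbon unit. The product is `[H]/N=C(C(=O)O)/C(C)=C\C`, with labels `[H]/N=[C:1]([C:9](=O)[OH:6])/[C:8](C)=[CH:5]\C`. C8-C5 rises to a double bond and C1-C8 drops to a single bond. C1 keeps its double bond to nitrogen. C5 now has three neighbours: its methyl group, its hydrogen and C8. The hydroxyl group of O6 and H6 is drawn alike on both sides of this step.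

At the saddle point the reacting atoms C9, C5, C8 and C1 form a ring of four atoms. How far from each of its two carbon partners does C9 stand there? The optimised structure has C9-C5 at 2.15 Å and C9-C1 at 2.00 Å at the saddle point of step 1. A word on terms: by bond order is meant the Wiberg bond order in the IAO basis, by charge the IAO charge, at B3LYP-D3(BJ)/def2-SVP on the data set's geometries. On that measure the calculation finds C9-C5 with a bond order of 0.37 at the saddle point of step 1 and C9-C1 with a bond order of 0.43. The two bonds of the carbon backbone come out as C1-C8 with a bond order of 1.45 and C8-C5 with a bond order of 1.28.

How high is this saddle point? At B3LYP-D3/TZVP in the gas phase, all energies are electronic energies, without zero-point or thermal corrections; a barrier counts from the side before its step, each molecule optimised on its own. A trained classifier tied each saddle point to its reaction in the RGD1 data set, which reports no path followed from any of them at a DFT level; the energies, at B3LYP-D3/TZVP, are the set's own; bond orders and charges are ours, at B3LYP-D3(BJ)/def2-SVP on its geometries. The data set lists step 1 in the opposite direction: there the side told here as the reactant is listed as the product, and the barrier told here is counted from the data set's own energies of the saddle point and of that side. What comes out is a barrier of 74.5 kcal/mol for step 1. Between the two sides there is a reaction energy of -2.7 kcal/mol for step 1. The way back has a reverse barrier of 77.2 kcal/mol for step 1.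

Now look at that product as the reactant of the second step. In it O6 holds H6, and C5 is the outer carbon of the carbon-carbon double bond. Counting from H6 over O6, C9, C1 and C8 to C5 gives six atoms. In step 2 C5-H6 forms and O6-H6 and C9-C1 break. At the saddle point these reacting atoms form a ring of six atoms.

The products are `CCC(C)=C=N` and `O=C=O`, with labels `C[CH2:5][C:8](C)=[C:1]=N` and `O=[C:9]=[O:6]`. In the nitrogen-bearing product C5 is saturated, with a methyl group, two hydrogens, one of them the former H6, and C8 around it. C8-C5 drops to a single bond, and C1-C8 rises to a double bond. C1 stands between two double bonds, one to C8 and one to nitrogen. In carbon dioxide C9-O6 rises to a double bond.

Where does H6 stand between O6 and C5 at the saddle point, and how long is the carbon-carbon bond that breaks? The computed geometry shows C5-H6 at 1.22 Å and O6-H6 at 1.54 Å and C9-C1 at 1.75 Å at the saddle point of step 2. Among the bonds made and broken, it has C5-H6 with a bond order of 0.59, O6-H6 with a bond order of 0.22 and C9-C1 with a bond order of 0.64. The bonds that change their order alone show C9-O6 with a bond order of 1.49, C1-C8 with a bond order of 1.18 and C8-C5 with a bond order of 1.27.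

For this step the calculation arrives at a barrier of 37.8 kcal/mol for step 2. Its two sides are set apart by a reaction energy of -4.8 kcal/mol for step 2. The way back carries a reverse barrier of 42.6 kcal/mol for step 2.

With the last side reached, what does the energy profile of the two steps look like when they are set on one scale?

The data set computed each step by itself, as a separate entry. Laying them end to end is our doing: one entry's product is the next entry's reactant, and its energies in the two entries agree within 0.05 kcal/mol. Nothing in the numbers says that a molecule would take this road. For the final side: the end of this chain lies 7.5 kcal/mol below the starting molecule. For the top of the profile: the highest point of this chain is the saddle point of step 1, 74.5 kcal/mol above the starting molecule. On the scale of the whole chain, step 2's barrier, 37.8 kcal/mol, is counted from the product of step 1, which lies 2.7 kcal/mol below the starting molecule: so the saddle point of step 2 lies 35.1 kcal/mol above the starting molecule. And with the two steps set against each other: judged by electronic energy, step 1 is the slowest step of this chain: its barrier, 74.5 kcal/mol, is the largest, and it is also the largest rise to any later saddle point.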